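The oxazol-2-yl member: `c1coc([C@@H:4]2[CH:5]=[CH:7][O:1]2)n1>>c1coc(/[CH:4]=[CH:5]/[CH:7]=[O:1])n1`. The trimethylsilyl member: `C[Si](C)(C)[C@H:4]1[CH:5]=[CH:7][O:1]1>>C[Si](C)(C)/[CH:4]=[CH:5]/[CH:7]=[O:1]`.

The pair shown is made of two reactions of a single class: from left to right as drawn, a four-electron ring opening of a 2H-oxete each time.

One thing differs between the two structures: the group on C4, oxazol-2-yl in the oxazol-2-yl member, trimethylsilyl in the trimethylsilyl member. Left-hand side, both members: a four-membered ring containing one oxygen. Going round it: O1, C4, C5, C7. Right-hand side, both members: no ring, just an open chain with C4 at one end and the carbonyl oxygen O1 at the other. The bond changes are the same in both members. O1-C4 breaks. O1-C7 rises to a double bond. C5-C4 rises to a double bond. C7-C5 drops to a single bond. Where the group sits: directly on C4, an atom whose bonds change, on each side. In the oxazol-2-yl member it is bound through the ring carbon between its nitrogen and oxygen; in the trimethylsilyl member, through silicon. C4 is bonded to O1 on the left-hand side; on the right-hand side it carries the group at the chain end.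

What is compared throughout is the electronic reaction energy in the gas phase; the structures of reactants and products were optimised once, at B3LYP-D3(BJ)/def2-SVP, and both levels use them; lower means more negative or less positive, and a lower member is named only where the two differ by more than 1.0 kcal/mol; right-hand side less left-hand side, taken between the reactant and the product, each at its lowest located minimum: that is either member's reaction energy. At M06-2X/def2-TZVP, -30.5 kcal/mol is computed as the reaction energy of the oxazol-2-yl member, -27.1 kcal/mol as that of the trimethylsilyl member, so that the oxazol-2-yl member lies 3.4 kcal/mol lower. The oxazol-2-yl member has a reaction energy of -29.8 kcal/mol at ωB97M-V/def2-TZVP, the trimethylsilyl member one of -27.5 kcal/mol; the two differ by 2.3 kcal/mol, with the oxazol-2-yl member the lower. The difference, the trimethylsilyl member's reaction energy less the oxazol-2-yl member's, is itself a reaction energy: that of a formal exchange, the trimethylsilyl member's reaction run forwards and the oxazol-2-yl member's run backwards. From M06-2X/def2-TZVP to ωB97M-V/def2-TZVP, +0.7 kcal/mol is the shift of the oxazol-2-yl member's reaction energy and -0.4 kcal/mol that of the trimethylsilyl member's; the difference reads +3.4 kcal/mol at M06-2X/def2-TZVP and +2.3 kcal/mol at ωB97M-V/def2-TZVP and so changes by 1.1 kcal/mol. Within the class (368 counted pairs from 264 reactions), a pair's difference changes by a median of 0.4 kcal/mol, against 0.3 kcal/mol for a reaction energy alone, both as sizes; in eight pairs out of ten the change is 0.8 kcal/mol or less; for the 296 pairs that can be ranked at M06-2X/def2-TZVP, the ranking at ωB97M-V/def2-TZVP is the same in 280, reversed in none and too close to call in 16; this pair was itself counted. On a further pair from this class, the difference at M06-2X/def2-TZVP serves as the estimate at ωB97M-V/def2-TZVP, to within 0.8 kcal/mol eight times out of ten; in 280 of the 296 ranked pairs the lower member stays the same; in this class one reaction energy alone shifts no more than a difference changes: 0.3 kcal/mol against 0.4 kcal/mol in the median; agreement between the two settings is counted; the accuracy of either level is a separate matter. This pair's own difference changes by 1.1 kcal/mol between the two settings, outside the rule's 0.8 kcal/mol; and the oxazol-2-yl member keeps the lower reaction energy from M06-2X/def2-TZVP to ωB97M-V/def2-TZVP.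

How often such an estimate holds was counted on some computed cases of the class; for further cases it may hold less often.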